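The forecaster thought of six carbons in a cyclic array on seeing this reaction: `Brc1ccc([C@H:9]([CH2:6][CH:3]=[CH2:5])[CH:7]=[CH2:8])cc1>>Brc1ccc(/[CH:9]=[CH:7]\[CH2:8][CH2:5][CH:3]=[CH2:6])cc1`.

As drawn, from left to right, this step is a Cope rearrangement.

In the reactant the chain runs C8, C7, C9, C6, C3, C5, with a double bond at each of its two ends. C9 carries the bromophenyl group, and the bromine stands para to that carbon on the ring. C5-C8 forms and C6-C9 breaks. C9-C7 rises to a double bond and C3-C6 rises to a double bond, while C7-C8 and C5-C3 each drop to a single bond. The product is an open chain again, and its new C9-C7 double bond stands directly on the ring.

The forecaster reasoned that the aryl group on C9 would stabilise partial radical character at that carbon. Such a group should favour a transition state closer to two weakly held allyl fragments than to a tight cyclic array. The breaking bond C6-C9 should therefore stretch beyond the forming bond C5-C8. The same group was expected to bring the barrier below that of the unsubstituted parent diene. The forecaster judged the para bromine a mild perturbation that should change little. The forecaster argued that conjugation between the new double bond and the ring should make the step release energy. That release should pull the transition state toward the reactant side, while the forecaster reasoned that the aryl-induced stretching would push it the other way. The forecaster concluded that these two influences would balance in a central transition state. It reasoned its way to one figure for the barrier and one figure for each of the two distances.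

Now the calculation. The path runs in one stage. At the transition state the six reacting atoms form a ring in a chair shape. The saddle point has a single imaginary frequency of 469i cm-1. Of the stretching of the two forming and breaking bonds in the imaginary mode, C5-C8 makes up 54%.

Consider the bond that breaks. The reactant has C6-C9 at 1.55 Å at the reactant end of the path. The optimised saddle point has C6-C9 at 2.15 Å at the transition state. The forecast of 2.25 Å for C6-C9 is 0.10 Å longer than the calculated value and counts as a hit.

The new bond comes next. The product has C5-C8 at 1.54 Å at the product end of the path. The saddle point, in the computed structure, has C5-C8 at 2.18 Å at the transition state. The forecast of 2.08 Å for C5-C8 is 0.10 Å shorter than the calculated value and counts as a hit.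

How far has the electronic reorganisation gone at the saddle point? By bond order is meant the Wiberg bond order in the IAO basis, by charge the IAO charge, at B3LYP-D3(BJ)/def2-SVP. The two sigma bonds in play carry a C5-C8 bond order of 0.40 at the transition state and a C6-C9 bond order of 0.43. For the bonds that end up double, the same structure has a C3-C6 bond order of 1.43 and a C9-C7 bond order of 1.38. For those that end up single, it has a C5-C3 bond order of 1.49 and a C7-C8 bond order of 1.50.

The charges on the carbons of these two sigma bonds can be read atom by atom. The atom C5 carries -0.30 e on C5 at the reactant end of the path and then -0.25 e on C5 at the transition state. Its partner C8 carries -0.30 e on C8 at the reactant end of the path and then -0.26 e on C8 at the transition state. On the other side, C6 carries -0.24 e on C6 at the reactant end of the path and then -0.25 e on C6 at the transition state. Its partner C9 carries -0.10 e on C9 at the reactant end of the path and then -0.12 e on C9 at the transition state.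

Progress along each sigma bond can be put as a percentage. C5-C8 has made 40% of its change in bond order. C6-C9 has made 56% of its change in bond order. The two forming and breaking bonds have made 48% of their change in bond order on average. The blind forecast that the transition state would be central holds: the transition state is central.

The energies remain. What follows is free energy (harmonic, 1 atm) at ωB97M-V/def2-TZVP on geometries from B3LYP-D3(BJ)/def2-SVP in the gas phase, with each barrier counted from the minimum at the reactant end of the path, wherever nothing else is named. Between the two ends, the step has a -3.3 kcal/mol reaction energy at ωB97M-V/def2-TZVP//B3LYP-D3(BJ)/def2-SVP in the gas phase, in free energy (harmonic, 1 atm), between the minima at the two ends of the path.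

The surrounding medium is the next question for the barrier. At B3LYP-D3(BJ)/def2-SVP, in electronic energy, the SMD (solvation model based on density) continuum model of toluene in place of the gas phase moves the barrier, counted from the reactant at its lowest located minimum, by 0.3 kcal/mol: the two values count as about the same. At B3LYP-D3(BJ)/def2-SVP, in electronic energy, the SMD (solvation model based on density) continuum model of acetonitrile in place of the gas phase moves the barrier, counted from the reactant at its lowest located minimum, by 0.2 kcal/mol: the two values count as about the same.

The height of the barrier in the gas phase can then be followed across the methods. Level after level on the same structures (the saddle point and the minima on both sides, from B3LYP-D3(BJ)/def2-SVP), the barrier in free energy (harmonic, 1 atm) above the minimum at the reactant end of the path in the gas phase reads 31.4 kcal/mol at B3LYP-D3(BJ)/def2-SVP, 36.0 kcal/mol at M06-2X/6-31G(d), 39.3 kcal/mol at ωB97X-D/def2-SVP, 38.8 kcal/mol at ωB97X-D/def2-TZVP and 38.6 kcal/mol at ωB97M-V/def2-TZVP. The blind forecast of 30.0 kcal/mol for the barrier in free energy (harmonic, 1 atm) above the minimum at the reactant end of the path at ωB97M-V/def2-TZVP//B3LYP-D3(BJ)/def2-SVP in the gas phase lies 8.6 kcal/mol under the calculated value.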